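At the reactant end of the path, with every bond still as drawn, stands `C[C@@H:4]1[O:8][CH:7]=[C:6]1c1ccc([N+](=O)[O-])cc1`. The ring in this molecule has four members: three carbons and one oxygen. Going round it, C4 carries the methyl group and one hydrogen and is bonded to O8; O8 is bonded to C7, which carries one hydrogen; C7 is joined by a double bond to C6, which carries the nitrophenyl group and is bonded back to C4.

The reaction as drawn is `C[C@@H:4]1[O:8][CH:7]=[C:6]1c1ccc([N+](=O)[O-])cc1>>C/[CH:4]=[C:6](/c1ccc([N+](=O)[O-])cc1)[CH:7]=[O:8]`. As drawn, from left to right, this step is a four-electron ring opening of a 2H-oxete.

On the right-hand side the four-membered ring is gone and an open chain stands in its place. The carbon C7, singly bonded to oxygen on the left, is the aldehyde carbon on the right. C6 keeps its nitrophenyl group on both sides and stands in the middle of the chain, between C7 and C4. C4 is a stereocentre on the left and a doubly bonded carbon on the right, where the double bond is drawn with a defined geometry. The methyl group and the nitrophenyl group keep their own bonds as drawn.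

Four bonds change. O8-C4 breaks. O8-C7 rises to a double bond. C6-C4 rises to a double bond. C7-C6 drops to a single bond. The one bond lost outright is O8-C4, and it is the bond to watch.

Three things are open. Where along the stretch in which the bonds change does the transition state lie? How high does it stand? Does the path run through a single stage, or does it pass an intermediate?

For the energies, what follows is electronic energy at B3LYP-D3(BJ)/def2-SVP in the gas phase wherever nothing else is named, with each barrier counted from the minimum at the reactant end of the path. For the bonds, the charges are IAO charges and the bond orders are of Wiberg's kind, in the IAO basis.

Within the ring, at 6% of the stretch of the path in which the bonds change the electronic energy at B3LYP-D3(BJ)/def2-SVP in the gas phase is 7.8 kcal/mol above the minimum at the reactant end of the path, with O8-C4 at 1.64 Å (bond order 0.82).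

The next thing to look at is the breaking bond itself. Where along the stretch does its change reach the midway mark? O8-C4 is half changed at 57% of the stretch of the path in which the bonds change.

And the summit of the path? The transition state comes at 59% of that stretch, and judged by how far the bond changes have come, the transition state is central. As for the shape of the profile, the path runs in one stage.

The height of the summit is the question that remains. The calculation finds for this step a barrier in electronic energy above the minimum at the reactant end of the path at B3LYP-D3(BJ)/def2-SVP in the gas phase that comes to 27.6 kcal/mol, and beside it stands a barrier in electronic energy above the minimum at the reactant end of the path at ωB97M-V/def2-TZVP//B3LYP-D3(BJ)/def2-SVP in the gas phase that comes to 31.3 kcal/mol.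

At the summit the atoms to look at are once again O8 and C4. There, at 59% of the stretch of the path in which the bonds change the electronic energy at B3LYP-D3(BJ)/def2-SVP in the gas phase is 27.6 kcal/mol above the minimum at the reactant end of the path, with O8-C4 at 2.06 Å (bond order 0.45).

The point at 59% of that stretch is not the path's end: its energy stands 47.3 kcal/mol above the minimum at the product end of the path. The step has a reaction energy in electronic energy between the minima at the two ends of the path at B3LYP-D3(BJ)/def2-SVP in the gas phase that comes to -19.7 kcal/mol.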